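In `[H]/[N:9]=[N:6]/[N:2](C)[CH:1](C)[CH:8]=C` the carbon C1 carries a methyl group and a hydrogen, and it is bonded both to the amine nitrogen N2 and to C8, the inner carbon of a vinyl group. N2 bears a methyl group of its own and is joined to N6, which is drawn with a double bond to the terminal N9, the nitrogen that holds one hydrogen. The product `C=[CH:8][N:6]([NH-:9])/[N+:2](C)=[CH:1]/C` keeps every atom but places the vinyl group elsewhere. C1-C8 breaks and C8-N6 forms, so the vinyl carbon moves from C1 across N2 to N6. As drawn, C1-N2 rises to a double bond, with a positive formal charge on N2. N6-N9 drops to a single bond, with a negative formal charge on N9. The neutral chain thus becomes a structure drawn with separated charges. At the saddle point the reacting atoms C1, N2, N6 and C8 form a ring of four atoms. Two questions are open. How high does the saddle point of such a shift lie above the reactant? And how much does that number move when the energy is taken at another level on the same set of structures? A convention comes before any energy: the level is B3LYP-D3(BJ)/def2-SVP in the gas phase and the energies are given in electronic energy, unless something else is named; a barrier is counted from the minimum at the reactant end of the path. For the height of the saddle point, keeping the structures of the saddle point and of the minima on both sides as B3LYP-D3(BJ)/def2-SVP gave them, the barrier in electronic energy above the minimum at the reactant end of the path in the gas phase is 74.5 kcal/mol at B3LYP-D3(BJ)/def2-SVP, 81.3 kcal/mol at M06-2X/def2-TZVP and 82.4 kcal/mol at ωB97M-V/def2-TZVP. The end of the path is the next thing to ask about, and the calculation gives a reaction energy of 62.2 kcal/mol in electronic energy between the minima at the two ends of the path at B3LYP-D3(BJ)/def2-SVP in the gas phase. The other two levels are taken one at a time against the level of the geometry. For the barrier, in electronic energy in the gas phase, the change from B3LYP-D3(BJ)/def2-SVP to M06-2X/def2-TZVP//B3LYP-D3(BJ)/def2-SVP raises the barrier, counted from the minimum at the reactant end of the path, by 6.8 kcal/mol. For the product side the calculation gives a reaction energy of 67.4 kcal/mol in electronic energy between the minima at the two ends of the path at M06-2X/def2-TZVP//B3LYP-D3(BJ)/def2-SVP in the gas phase. The remaining level is treated in the same way: in electronic energy in the gas phase, the change from B3LYP-D3(BJ)/def2-SVP to ωB97M-V/def2-TZVP//B3LYP-D3(BJ)/def2-SVP raises the barrier, counted from the minimum at the reactant end of the path, by 7.9 kcal/mol. For the two ends of the path the calculation then gives a reaction energy of 70.8 kcal/mol in electronic energy between the minima at the two ends of the path at ωB97M-V/def2-TZVP//B3LYP-D3(BJ)/def2-SVP in the gas phase.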